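`CS[C:5](=[S:6])[O:7][CH2:2][CH2:8]CC#N>>CS[C:5]([SH:6])=[O:7].N#CC[CH:8]=[CH2:2]`

`CS[C:5](=[S:6])[O:7][CH2:2][CH2:8]c1cccc(Cl)c1>>CS[C:5]([SH:6])=[O:7].Clc1cccc([CH:8]=[CH2:2])c1`

Taken from left to right as drawn, each of the two reactions is a Chugaev elimination.

A single group separates the two reactions: C8 bears a cyanomethyl group in the cyanomethyl member and a 3-chlorophenyl group in the 3-chlorophenyl member. The left-hand side of each member is one molecule, a xanthate, in which O7 links C5 to C2 and C2 is bonded to C8, the carbon that bears H8. The right-hand side of each member is two molecules: a small molecule, identical in both members, in which S6 bears the former H8, and an alkene built on C2 and C8. H8-S6 forms, and H8-C8 and C2-O7 break. C8-C2 rises to a double bond, O7-C5 rises to a double bond, and C5-S6 drops to a single bond. On each side the changed group sits directly on C8, an atom whose bonds change: in the alkene, C8 is the substituted end of the double bond and C2 the methylene end. In the cyanomethyl member a methylene carbon joins C8 to the cyano group, which lies further off. In the 3-chlorophenyl member a ring carbon is bonded to C8, and the chlorine lies further off, meta to that carbon.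

Neither the kind of energy nor the medium changes: each number is an electronic reaction energy in the gas phase; a difference of 1.0 kcal/mol or less is too close to call; above that, the lower reaction energy is the more negative or less positive one; at neither level is a structure relaxed again: reactants and products stand as optimised at B3LYP-D3(BJ)/def2-SVP; right-hand side less left-hand side, taken between the separate, relaxed molecules of the two sides: that is either member's reaction energy.

Taken at M06-2X/def2-TZVP, the reaction energy is 13.9 kcal/mol in the cyanomethyl member's case and 12.6 kcal/mol in the 3-chlorophenyl member's: a difference of 1.3 kcal/mol, and the 3-chlorophenyl member lies lower.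

The cyanomethyl member has a reaction energy of 12.6 kcal/mol at ωB97M-V/def2-TZVP, the 3-chlorophenyl member one of 11.8 kcal/mol; neither is named as the lower, since 0.8 kcal/mol is too close to call.

Subtracting the cyanomethyl member's reaction energy from the 3-chlorophenyl member's gives the energy of a formal exchange: the 3-chlorophenyl member's reaction forwards, the cyanomethyl member's backwards.

From M06-2X/def2-TZVP to ωB97M-V/def2-TZVP, -1.3 kcal/mol is the shift of the cyanomethyl member's reaction energy and -0.8 kcal/mol that of the 3-chlorophenyl member's; the difference reads -1.3 kcal/mol at M06-2X/def2-TZVP and -0.8 kcal/mol at ωB97M-V/def2-TZVP and so changes by 0.5 kcal/mol.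

Within the class (123 counted pairs from 139 reactions), signs aside, the median is 0.8 kcal/mol for a reaction energy's shift and 0.2 kcal/mol for a difference's change, and 0.5 kcal/mol bounds the change in eight pairs out of ten; a lower member can be named at M06-2X/def2-TZVP in 95 pairs: at ωB97M-V/def2-TZVP the same member is lower in 88, the other in none, and the call is too close in 7; the pairs counted for the class include this pair.

For one more pair from the class, estimate the difference at ωB97M-V/def2-TZVP by the one at M06-2X/def2-TZVP; eight times out of ten the two lie within 0.5 kcal/mol; the lower member stays the lower in 88 of 95 pairs that can be ranked; one reaction energy alone shifts by 0.8 kcal/mol in the median, at least double the 0.2 kcal/mol of a difference; the accuracy of either level is not what these counts test.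

In this pair the difference changes by 0.5 kcal/mol, within the rule's 0.5 kcal/mol; the 3-chlorophenyl member lies lower at M06-2X/def2-TZVP, while at ωB97M-V/def2-TZVP no lower member can be named.

How often such an estimate holds was counted on some computed cases of the class; for further cases it may hold less often.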